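Bonds to make and break in `COC/[CH:8]=[CH:9]/[CH:5]=[CH:6]\[CH:7]=[CH2:3]>>COC[C@@H:8]1[CH2:3][CH:7]=[CH:6][CH:5]=[CH:9]1`: C3-C8 is the one new bond to make, no bond goes away entirely, and five other bonds stay in place and change order. As drawn, from left to right, this step is a 6 pi electrocyclic ring closure.

Start with the reactant, one neutral open chain of six carbons. Read along the chain, the atoms run C8, C9, C5, C6, C7, C3. The double bonds as drawn are C9-C8, C6-C5 and C3-C7, and the links between them, C5-C9 and C7-C6, are single. The two chain ends are what matter for the new bond. C3 is a bare methylene end with two hydrogens on it. C8 carries one hydrogen and the methoxymethyl group, whose methylene sits directly on C8 and whose oxygen links that methylene to a methyl. C9, C5, C6 and C7 carry one hydrogen each and nothing else. The stereo marks also count: C6-C5 is drawn cis, with C9 and C7 on the same side, and C9-C8 is drawn trans, with C5 and the methoxymethyl group on opposite sides.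

Now the changes, one by one. C3-C8 forms, joining the two chain ends, so a ring closes. C3-C7 drops to a single bond. C6-C5 drops to a single bond. C9-C8 drops to a single bond. C7-C6 rises to a double bond. C5-C9 rises to a double bond. The methoxymethyl group has no bond on this list.

New in `COC[C@H:8]1[CH:9]=[CH:5][CH:6]=[CH:7][CH2:3]1` is a six-membered ring of carbons: C3 is now a ring methylene, and C8 is a ring stereocentre bearing one hydrogen and the methoxymethyl group.

Both barriers count from the reactant at its lowest located minimum, at B3LYP-D3(BJ)/def2-SVP, with geometries and harmonic frequencies of that level, as an ideal gas at 298.15 K and 1 atm; in this class one molecule passes through the saddle point. From electronic to Gibbs free energy a barrier adds three changes: zero-point energy, thermal enthalpy, and entropy times minus the temperature. This reaction's barrier: 27.7 kcal/mol in electronic energy, 28.9 kcal/mol in free energy; the correction is +1.2 kcal/mol. By itself the entropy term is +2.0 kcal/mol: on one molecule's way to the saddle point, translation and nearly all rotation stay as they were. Over 173 counted reactions of the class: a median of +0.8 kcal/mol, 0.0 kcal/mol to +1.3 kcal/mol for four in five; here it lies inside that range. Adding 0.8 kcal/mol to the electronic barrier of each of these reactions gave the one in free energy to within 0.8 kcal/mol in at least four cases in five: the margin to keep. For this reaction the sum is 28.5 kcal/mol, the computed barrier 28.9 kcal/mol: a gap of 0.4 kcal/mol, inside the margin.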